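Look at what sits on the reacting atoms in this reaction, as drawn: `Fc1c(F)c(F)c([C:5]#[N+:7][S-:6])c(F)c1F.C[C:1]#[C:9]CO>>C[c:1]1[c:5](-c2c(F)c(F)c(F)c(F)c2F)[n:7][s:6][c:9]1CO`. The step drawn here, read from left to right, is a 1,3-dipolar cycloaddition of a nitrile sulfide to an alkyne.

Start with the nitrile sulfide. What hangs on its carbon? C5 carries a phenyl ring with a fluorine on each of the five ring carbons that remain free, and that ring is the one substituent on the whole three-atom chain. C5 is triple-bonded to N7, and N7 is bonded to S6, the terminal atom of the chain. The formal charges are drawn as plus on N7 and minus on S6.

Now the alkyne, a small alcohol. What sits on its two triple-bonded carbons? C1 carries a methyl group and C9 carries a hydroxymethyl group, and neither of these two atoms has a hydrogen. The two ends of the triple bond differ, so you have to read from the labels which end goes where.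

Which atoms are joined, then? C5 is joined to C1, and S6 is joined to C9. C5-C1 is a new bond, S6-C9 is a new bond, and nothing breaks in the reaction as drawn. C5-N7 is a triple bond on the left and a bond inside a ring on the right, and the same is true of C1-C9. On the right, no formal charge is drawn at all.

What is new in the product? It has a five-membered ring of three carbons, one nitrogen and one sulfur: the nitrile sulfide gives three of these atoms and the alkyne gives two. In that ring C5 bears the fluorinated phenyl ring, C1 bears the methyl group, and C9 bears the hydroxymethyl group and has S6 as its neighbour.

Both barriers count from the separated molecules, at B3LYP-D3(BJ)/def2-SVP, with geometries and harmonic frequencies of that level, as ideal gases at 298.15 K and 1 atm each; in this class two molecules meet at the saddle point. The Gibbs free energy of activation is the electronic barrier plus the changes in zero-point energy and thermal enthalpy, plus the entropy term, which is minus the temperature times the change in entropy. The barrier goes from 6.3 kcal/mol in electronic energy to 20.8 kcal/mol in free energy: by +14.5 kcal/mol. The entropy term alone comes to +14.0 kcal/mol: at the saddle point two molecules move as one unit, and free motion has turned into vibration. In the 337 reactions counted for this class the median correction is +12.0 kcal/mol, four in five from +10.6 kcal/mol to +13.8 kcal/mol; here it lies over that range. Among these reactions a correction of +12.0 kcal/mol brought the electronic barrier to the one in free energy, within a margin of 1.8 kcal/mol, in at least four cases in five. This reaction's own sum, 18.3 kcal/mol, misses the computed 20.8 kcal/mol by 2.5 kcal/mol: outside the margin.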